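The groups on and next to the reacting atoms of this step can be read from the drawing: `C[CH:1]=[CH2:4].C=N[CH:7]([OH:8])[CH3:5]>>C=N[CH:7]=[O:8].C[CH:1]([CH3:4])[CH3:5]`. Its class: steps of two public data sets, computed anew, in which bonds between the same elements form, break and change their order in the same pattern. The alkene `C[CH:1]=[CH2:4]` is propene: C1 carries a methyl group and one hydrogen, and C4, the other carbon of the double bond, is a terminal methylene. In `C=N[CH:7]([OH:8])[CH3:5]` the reacting centre is C7, a carbon with four different substituents: one hydrogen, the methyl carbon C5, the hydroxyl oxygen O8 and a nitrogen. That nitrogen is doubly bonded to a methylene carbon, and neither of these two atoms is among those whose bonds change. The three hydrogens on C5 and the hydrogen on C7 also keep their places. No atom carries a formal charge in any of the four structures, and no ring is drawn in any of them. Two bonds break, both in the hydroxyl-bearing reactant: H8-O8 and C5-C7. Two bonds form, both at the carbons of the alkene: C4-H8 and C1-C5. H8 thus passes from O8 to C4, and the methyl group of C5 passes from C7 to C1. In the same step, C7-O8 rises to a double bond and C1-C4 drops to a single bond. At the saddle point the reacting atoms form a ring of six atoms: C1, C4, H8, O8, C7 and C5. The products are `C=N[CH:7]=[O:8]` and the alkane `C[CH:1]([CH3:4])[CH3:5]`, which is isobutane. C7 now bears a carbonyl oxygen in place of its hydroxyl group and its methyl group, while C1 bears three carbons and one hydrogen, with C4 as a new methyl group. Both barriers are electronic energies in the gas phase, counted from the separated molecules, on geometries from B3LYP-D3(BJ)/def2-SVP. This step's barrier is 79.7 kcal/mol at B3LYP/def2-SVP and 73.2 kcal/mol at B3LYP-D3(BJ)/def2-SVP: it moves by -6.5 kcal/mol. Its class, 68 steps computed alike, has a median of -6.6 kcal/mol for that change, with eight of ten from -8.1 kcal/mol to -5.6 kcal/mol: this step lies inside that span. A next step of this class computed alike: its barrier at B3LYP/def2-SVP plus the class's median, give or take 1.5 kcal/mol, is what to expect at B3LYP-D3(BJ)/def2-SVP: it held in eight of ten or more of these steps. On this step itself 79.7 kcal/mol with the median added gives 73.1 kcal/mol, 0.1 kcal/mol from the 73.2 kcal/mol at B3LYP-D3(BJ)/def2-SVP: within that allowance; taken as it is, the barrier at B3LYP/def2-SVP misses that at B3LYP-D3(BJ)/def2-SVP by 6.5 kcal/mol; this step is itself among the 68 steps counted.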